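B: In `Fc1cccc(/[CH:2]=[CH:5]/[CH2:8][N:7]=[N+:6]=[N-:9])c1>>Fc1cccc([C@@H:2]([N:9]=[N+:6]=[N-:7])[CH:5]=[CH2:8])c1`, does N7-C8 give way before N9-C2 takes hold, or is it the other way round?

A: As drawn, from left to right, this step is a [3,3]-sigmatropic shift of an allylic azide (Winstein rearrangement).

B: Read the drawing for me. What is attached where?

A: On the left, C2 carries a hydrogen and the benzene ring and is doubly bonded to C5. The ring has its fluorine meta to C2. C5 is joined to C8, a methylene carbon, and C8 holds the azide through N7, with N6 in the middle of the chain and N9 at its free end. On the right, N9 is bonded to C2, and C8 is a terminal methylene.

B: What has to change, then?

A: N9-C2 forms and N7-C8 breaks. C5-C2 drops to a single bond, and C8-C5 rises to a double bond.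

B: That leaves several things open. How stretched are the two bonds at the saddle point? How far has each come? Does charge move onto the free end of the chain as it reaches C2?

A: Take the lengths. The path opens with N7-C8 measuring 1.48 Å at the reactant end of the path and closes with N9-C2 measuring 1.48 Å at the product end of the path. The optimised structure at the saddle point has lengths of 2.13 Å for N9-C2 and 2.24 Å for N7-C8 at the transition state.

B: And the progress of each bond?

A: Here, by bond order is meant the Wiberg bond order in the IAO basis, by charge the IAO charge, at B3LYP-D3(BJ)/def2-SVP. N7-C8 has made 71% of its change in bond order at the transition state, and N9-C2 has made 36% of its change in bond order. As for the sequence, along the path N7-C8 changes before N9-C2.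

B: Where does the saddle point lie between the two ends, and is there an intermediate anywhere along the way?

A: The transition state is central, and the two forming and breaking bonds have made 54% of their change in bond order on average at the transition state. The path has a single stage, and the saddle point has a single imaginary frequency of 277i cm-1. The calculation also gives a synchronicity of 0.68 at the transition state.

B: What about the bonds next to the reacting ones, in the chain and among the carbons?

A: The azide chain shows a bond order of 1.87 for N9-N6 at the transition state and a bond order of 1.94 for N6-N7. The carbon unit shows a bond order of 1.56 for C8-C5 and a bond order of 1.36 for C5-C2.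

B: And the charge?

A: The free end of the chain carries a charge of -0.19 e on N9 at the reactant end of the path and then a charge of -0.32 e on N9 at the transition state. The carbon it is reaching carries a charge of -0.13 e on C2 at the reactant end of the path and then a charge of -0.03 e on C2 at the transition state.

B: How high is the barrier, and where does the step end?

A: For the energies, energies are given in electronic energy at PBE0-D3(BJ)/def2-SVP//B3LYP-D3(BJ)/def2-SVP in the gas phase, unless something else is named, and a barrier is counted from the minimum at the reactant end of the path. The climb comes out as a barrier of 29.3 kcal/mol in electronic energy above the minimum at the reactant end of the path at PBE0-D3(BJ)/def2-SVP//B3LYP-D3(BJ)/def2-SVP in the gas phase. The step ends with a 4.2 kcal/mol reaction energy in electronic energy between the minima at the two ends of the path at PBE0-D3(BJ)/def2-SVP//B3LYP-D3(BJ)/def2-SVP in the gas phase.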